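`C/[CH:2]=[N+:7](/C)[O-:3].C/[N:5]=[CH:4]/CC(F)(F)F`

The bonds to be made and broken lie among the labelled atoms C2, N7 and O3 of one partner and C4 and N5 of the other: `C/[CH:2]=[N+:7](/C)[O-:3].C/[N:5]=[CH:4]/CC(F)(F)F>>C[C@@H:2]1[N:7](C)[O:3][N:5](C)[C@@H:4]1CC(F)(F)F`. As drawn, from left to right, this step is a 1,3-dipolar cycloaddition of a nitrone to an imine. This way round is one of two ways in which these two partners could add; calculation alone does not settle which way such partners take in an experiment.

The nitrone `C/[CH:2]=[N+:7](/C)[O-:3]` is drawn as an open chain of three atoms, C2, N7 and O3, with a double bond between C2 and N7, a formal positive charge on N7 and a formal negative charge on O3. The imine `C/[N:5]=[CH:4]/CC(F)(F)F` is uncharged and has its double bond between C4 and N5. The product `C[C@@H:2]1[N:7](C)[O:3][N:5](C)[C@@H:4]1CC(F)(F)F` is one uncharged molecule built on a five-membered ring, which runs C2, N7, O3, N5, C4 and back to C2. Two bonds form: C2-C4 joins the two carbons, and O3-N5 joins the nitrone's oxygen to the imine's nitrogen. C2-N7 drops to a single bond, and C4-N5 drops to a single bond. No pair of atoms bonded in a reactant is parted in the product, and the two formal charges of the nitrone are gone from the drawing. At the reacting atoms, C2 bears a methyl group, C4 a trifluoroethyl group, and N5 a methyl group. C2 and C4 are stereocentres in the product, each with its configuration specified in the drawing.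

Each reaction energy is the difference between the separate, relaxed molecules of the two sides: what the product side has, less what the reactant side has; throughout this class two molecules become one; the level is B3LYP-D3(BJ)/def2-SVP in the gas phase, for geometries and harmonic frequencies too; each species counts as an ideal gas at 1 atm, 298.15 K. The correction of this step is +18.5 kcal/mol: its reaction energy is 5.8 kcal/mol in electronic energy and 24.3 kcal/mol in free energy. By itself the entropy term is +15.8 kcal/mol: of two molecules' translation and rotation only one molecule's is left in the product; the remaining +2.7 kcal/mol of the correction comes from zero-point energy and thermal enthalpy. Whatever the class, over 22,021 computed steps in which two molecules become one, the largest with 28 non-hydrogen atoms, the corrections centre on a median of +18.1 kcal/mol, with four in five between +16.1 kcal/mol and +19.7 kcal/mol; for a step whose class is not counted, that gives: electronic reaction energy plus 18.1 kcal/mol, margin 2.0 kcal/mol. The margin is too narrow for some kinds of joining, though, whose correction is only about 15 kcal/mol. Narrowed to this class (73 counted steps) the median correction is +17.6 kcal/mol and four in five fall between +17.0 kcal/mol and +18.6 kcal/mol; this step lies inside that range. For a further step of the class: add 17.6 kcal/mol to its electronic reaction energy to obtain the one in free energy; margin 1.0 kcal/mol, as far as that range reaches from the median; such a margin covers the correction alone and says nothing of how accurate either reaction energy is. On this step the coarser rule gives 23.9 kcal/mol against 24.3 kcal/mol computed: 0.4 kcal/mol apart, inside the coarser rule's margin of 2.0 kcal/mol. The class's rule, worked likewise: 5.8 kcal/mol plus 17.6 kcal/mol gives 23.4 kcal/mol, 0.9 kcal/mol from the computed 24.3 kcal/mol, inside the class's margin of 1.0 kcal/mol; here the coarser rule comes nearer.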